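The reactant `CCC[C@@H:4]1[CH2:8][O:3][C:5]1=O` carries a propyl group on C4, and C4 is bonded to the carbonyl carbon C5 and to the methylene carbon C8. The ring oxygen O3 links C8 to C5, and C5 also bears the exocyclic carbonyl oxygen. The drawn molecule is a four-membered ring with the ester group built into it. In the reaction `CCC[C@@H:4]1[CH2:8][O:3][C:5]1=O>>CCC[CH:4]=[C:5]=O.[CH2:8]=[O:3]` that ring comes apart into `CCC[CH:4]=[C:5]=O` and `[CH2:8]=[O:3]`. Two ring bonds break, C4-C8 and O3-C5, and the two that remain, C4-C5 and C8-O3, rise to double bonds in the drawn products.

The forecaster reasoned that one transition state would be crossed on the way to the products. It thought O3-C5 would stretch with help from the carbonyl oxygen on C5, which it mistakenly supposed could take up electron density as the bond lengthened, whereas that oxygen helps such a cleavage by donating lone-pair density to C5. It argued that C4-C8 would have no such support and that the propyl group on C4 would offer only modest help. The forecaster expected O3-C5 to lengthen before C4-C8 began to break. It pictured a saddle point with a largely broken carbon-oxygen bond and a largely intact carbon-carbon bond. The forecaster reasoned that the carbon-carbon cleavage would come beyond the saddle point, so the descent would show two phases. The path should thus run in two stages through one transition state. The forecaster judged that advance along one bond and none along the other would place the transition state in a central position. It reasoned that a strong ring bond would be largely broken at the saddle point with limited new pi bonding in return, and that opening the small ring would lower the climb somewhat.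

The path itself can now be followed from the reactant end, and two conventions apply to it. What follows is electronic energy at B3LYP-D3(BJ)/def2-SVP in the gas phase wherever nothing else is named, with each barrier counted from the minimum at the reactant end of the path. Throughout, by bond order is meant the Wiberg bond order in the IAO basis.

The pair of ring bonds C4-C8 and O3-C5 is what to watch along the path. 2% into the stretch of the path in which the bonds change, the electronic energy at B3LYP-D3(BJ)/def2-SVP in the gas phase stands at 16.9 kcal/mol above the minimum at the reactant end of the path; C4-C8 is 1.59 Å long (bond order 0.95), O3-C5 is 1.39 Å long (0.98). The next place to look at is the top of the climb. Where does the transition state lie? The transition state comes at 65% of the stretch of the path in which the bonds change. At the transition state itself, 65% into the stretch of the path in which the bonds change, the electronic energy at B3LYP-D3(BJ)/def2-SVP in the gas phase stands at 56.4 kcal/mol above the minimum at the reactant end of the path; C4-C8 is 2.27 Å long (bond order 0.34), O3-C5 is 1.84 Å long (0.39). C4-C8 is thus much further broken than the largely intact bond that the forecaster pictured at the saddle point.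

The height of this point is the quantity of most direct interest to a reader of the profile. The climb comes out as a barrier of 56.4 kcal/mol in electronic energy above the minimum at the reactant end of the path at B3LYP-D3(BJ)/def2-SVP in the gas phase. Single-point energies on the same geometries give a barrier of 60.4 kcal/mol in electronic energy above the minimum at the reactant end of the path at ωB97M-V/def2-TZVP//B3LYP-D3(BJ)/def2-SVP in the gas phase. On the height of the climb, the blind forecast of 45.0 kcal/mol for the barrier in electronic energy above the minimum at the reactant end of the path at B3LYP-D3(BJ)/def2-SVP in the gas phase lies 11.4 kcal/mol under the calculated value. Turning to the position of the saddle point, the blind forecast that the transition state would be central does not hold: judged by how far the bond changes have come, the transition state is late. As for the shape of the whole path, the forecast that the path would run in two stages does not hold: the path has a single stage.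

One question remains for the two ring bonds. Do they change together or one after the other? C4-C8 reaches half of its change at 56% of the stretch of the path in which the bonds change, and O3-C5 reaches half of its change at 57% of that stretch. At the transition state, C4-C8 and O3-C5 are about equally far along. The blind forecast that O3-C5 would change before C4-C8 along the path stays open: the calculation does not settle it.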